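Let us start with what is drawn on the board: `C=CC[N+:1](=[CH2:4])[O-:6]` and `CCC[CH:9]=[CH2:7]`. In the first molecule N1 carries an allyl group and the formal positive charge. It stands between the two reacting ends: C4, a methylene carbon with no substituent, and O6, which bears the formal negative charge. In the second molecule the double bond joins C9, which carries a propyl group and one hydrogen, to C7, a plain methylene end. That propyl group is the one thing that tells the two alkene ends apart.

Two pairings are open to us. One joins C4 to C9 and O6 to C7: `C=CC[N+:1](=[CH2:4])[O-:6].CCC[CH:9]=[CH2:7]>>C=CC[N:1]1[CH2:4][C@H:9](CCC)[CH2:7][O:6]1`. The other joins C4 to C7 and O6 to C9: `C=CC[N+:1](=[CH2:4])[O-:6].CCC[CH:9]=[CH2:7]>>C=CC[N:1]1[CH2:4][CH2:7][C@@H:9](CCC)[O:6]1`. In each of them two bonds form, C4-N1 drops to a single bond, C9-C7 drops to a single bond, and the drawn product holds a ring of five atoms. Each pairing comes in an endo and an exo form, which gives four paths: exo substituted carbon at carbon, exo substituted carbon at oxygen, endo substituted carbon at carbon and endo substituted carbon at oxygen. Within a pairing the bonds made are the same, and only the name tells the two paths apart.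

What should the structures lead us to expect? The forecaster reasoned that C7 would carry the larger frontier-orbital coefficient and would be the more open carbon. It reasoned that C7 should therefore bond to C4, the end that it expected to bond ahead of O6. The forecaster judged that O6 would tolerate a substituted partner better, and it expected C9 to go to oxygen. The opposite pairing was thought to put the propyl group next to the new carbon-carbon bond at a cost in energy. The forecaster reasoned that a C4 without a substituent would give the endo arrangement no reward. It expected the endo propyl group to approach the allyl group on N1, and it expected the exo one to point into open space. The forecaster expected that the barriers would rise from exo at oxygen through endo at oxygen and exo at carbon to endo at carbon.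

Unless something else is named, barriers are counted from the separated molecules and given in electronic energy, in the gas phase, at ωB97M-V/def2-TZVP//B3LYP-D3(BJ)/def2-SVP. The blind forecast that the barriers would rise in the order the exo substituted carbon at oxygen path, the endo substituted carbon at oxygen path, the exo substituted carbon at carbon path and the endo substituted carbon at carbon path holds as far as the calculation tells them apart: in rising order of the barrier in electronic energy above the separated molecules at ωB97M-V/def2-TZVP//B3LYP-D3(BJ)/def2-SVP in the gas phase: the exo substituted carbon at oxygen path, 10.6 kcal/mol; the endo substituted carbon at oxygen path, 12.4 kcal/mol; the exo substituted carbon at carbon path, 13.5 kcal/mol, and the endo substituted carbon at carbon path, 13.8 kcal/mol, about the same. The series covers a range of 3.2 kcal/mol between the lowest and the highest value of the barrier in electronic energy above the separated molecules at ωB97M-V/def2-TZVP//B3LYP-D3(BJ)/def2-SVP in the gas phase in the series.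

Now we go to the transition states themselves. The bond orders are of Wiberg's kind, in the IAO basis and the charges are IAO charges, at B3LYP-D3(BJ)/def2-SVP. C4-C7 has covered 39% of the way to its product bond order at the transition state of the exo substituted carbon at oxygen path, and O6-C9 has covered 33% of the way to its product bond order. Next to it, C4-C7 has covered 40% of the way to its product bond order at the transition state of the endo substituted carbon at oxygen path, and O6-C9 has covered 34% of the way to its product bond order. Over on the other pairing, C4-C9 has covered 41% of the way to its product bond order at the transition state of the exo substituted carbon at carbon path, and O6-C7 has covered 36% of the way to its product bond order. For its endo partner, C4-C9 has covered 41% of the way to its product bond order at the transition state of the endo substituted carbon at carbon path, and O6-C7 has covered 36% of the way to its product bond order. The transition state is early in all four paths.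

Let us set the charges of the two exo paths side by side, C7 and then C9. The alkene ends carry -0.33 e on C7 at the transition state of the exo substituted carbon at oxygen path and -0.07 e on C9. Across the fork the same two atoms carry -0.23 e on C7 at the transition state of the exo substituted carbon at carbon path and -0.17 e on C9. On the oxygen of the dipole we see -0.46 e on O6 at the transition state of the exo substituted carbon at oxygen path beside -0.43 e on O6 at the transition state of the exo substituted carbon at carbon path.

Back to the two paths that share the oxygen pairing. The exo substituted carbon at oxygen path is favoured over the endo substituted carbon at oxygen path, of the paths computed, and the barrier in electronic energy above the separated molecules at ωB97M-V/def2-TZVP//B3LYP-D3(BJ)/def2-SVP in the gas phase of the exo substituted carbon at oxygen path lies 1.8 kcal/mol below that of the endo substituted carbon at oxygen path. Across the two pairings, the barrier in electronic energy above the separated molecules at ωB97M-V/def2-TZVP//B3LYP-D3(BJ)/def2-SVP in the gas phase of the exo substituted carbon at oxygen path lies 2.9 kcal/mol below that of the exo substituted carbon at carbon path. A second look comes to a 5.7 kcal/mol barrier in electronic energy above the separated molecules at B3LYP-D3(BJ)/def2-SVP in the gas phase on the exo substituted carbon at oxygen path. Beside it stands a 7.1 kcal/mol barrier in electronic energy above the separated molecules at B3LYP-D3(BJ)/def2-SVP in the gas phase on the endo substituted carbon at oxygen path.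

Now the products of the exo paths: `C=CCN1C[C@H](CCC)CO1` and `C=CCN1CC[C@@H](CCC)O1`. In rising order of the reaction energy in electronic energy between the separate, relaxed molecules of the two sides at ωB97M-V/def2-TZVP//B3LYP-D3(BJ)/def2-SVP in the gas phase: the exo substituted carbon at oxygen path, -37.4 kcal/mol, and the endo substituted carbon at oxygen path, -37.3 kcal/mol, about the same; the endo substituted carbon at carbon path, -34.1 kcal/mol, and the exo substituted carbon at carbon path, -34.1 kcal/mol, about the same. Does the reaction energy go along with the barrier here? Among the four paths, in every pair that differs in both, the lower barrier in electronic energy above the separated molecules at ωB97M-V/def2-TZVP//B3LYP-D3(BJ)/def2-SVP in the gas phase goes with the lower reaction energy between the separate, relaxed molecules of the two sides; in one further pair the barrier differs though the reaction energy does not.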